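In `CC(=O)[CH:9]=[N+:5]=[N-:3].C/[N:6]=[CH:7]/CC(F)F>>CC(=O)[C@H:9]1[N:5]=[N:3][N:6](C)[C@H:7]1CC(F)F`, the bonds to be made are C9-C7 and N3-N6, and the bonds that drop to single bonds are C9-N5 and C7-N6. The step drawn here, read from left to right, is a 1,3-dipolar cycloaddition of a diazo compound to an imine. The diazo compound `CC(=O)[CH:9]=[N+:5]=[N-:3]` supplies a chain of three reacting atoms: C9, N5 and N3. C9 carries one hydrogen and an acetyl group and is double-bonded to N5. N5 bears the formal positive charge and is double-bonded to the terminal atom N3, which bears the formal negative charge. The imine `C/[N:6]=[CH:7]/CC(F)F` supplies the two remaining reacting atoms, C7 and N6, joined by a double bond. N6 carries a methyl group. C7 carries one hydrogen and a methylene group, and that methylene group is attached to a carbon bearing two fluorines and one hydrogen. The methyl group and this fluorinated chain are drawn on opposite sides of the C7-N6 double bond. The new carbon-carbon bond joins the acetyl-bearing C9 to the imine carbon C7, and the new nitrogen-nitrogen bond joins the terminal N3 to the imine nitrogen N6. N5-N3 is drawn as a double bond on both sides of the arrow. At the saddle point the reacting atoms C9, N5, N3, N6 and C7 form a ring of five atoms, with the carbonyl of the acetyl group s-cis to the C9-N5 double bond. The product `CC(=O)[C@H:9]1[N:5]=[N:3][N:6](C)[C@H:7]1CC(F)F` is a neutral five-membered ring with three nitrogens in a row. In this ring, C9 bears the acetyl group and C7 the fluorinated chain, each with one hydrogen and each drawn as a stereocentre, and N6 bears the methyl group. Counted from the separated molecules; in this class two molecules meet at the saddle point; all at B3LYP-D3(BJ)/def2-SVP in the gas phase, the geometries and harmonic frequencies too. The energy that vibrations keep at absolute zero, the zero-point energy, differs between starting point and saddle point: that difference is added. This reaction's barrier: 20.5 kcal/mol in electronic energy, 22.0 kcal/mol with zero-point energy; the correction is +1.5 kcal/mol. 54 reactions counted for the class: a median correction of +1.7 kcal/mol, four in five between +1.2 kcal/mol and +2.1 kcal/mol. What to try on a further reaction of the class: add 1.7 kcal/mol, allow a margin of 0.5 kcal/mol; at least four cases in five stayed inside that. 20.5 kcal/mol plus 1.7 kcal/mol makes 22.2 kcal/mol; computed: 22.0 kcal/mol; the gap, 0.2 kcal/mol, lies inside the margin.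

How often such an estimate holds was counted on some computed cases of the class; for further cases it may hold less often.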